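`CN(C)C(=O)c1cccc[c:9]1[O:3][C:5](C)=[S:1]>>CN(C)C(=O)c1cccc[c:9]1[S:1][C:5](C)=[O:3]`

`C[C:5](=[S:1])[O:3][c:9]1ccccc1Oc1ccccc1>>C[C:5]([S:1][c:9]1ccccc1Oc1ccccc1)=[O:3]`

The two reactions shown share their class: either one, taken from left to right as drawn, is a 1,3 shift of an aryl group from oxygen to sulfur in O-aryl thiono compounds.

One group is swapped between the two structures. In the dimethylcarbamoyl member the benzene ring carries a carbonyl carbon bearing a dimethylamino nitrogen; in the phenoxy member the same ring position carries an oxygen bearing a second benzene ring.

On the left-hand side of each reaction, ring carbon C9 is bonded to O3, O3 is bonded to C5, and C5 carries a methyl group and a double bond to S1. On the right-hand side, C9 is bonded to S1, S1 is bonded to C5, and C5 carries the methyl group and a double bond to O3. For both members the changes are these: C9-S1 forms, C9-O3 breaks, C5-S1 drops to a single bond, and O3-C5 rises to a double bond.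

The swapped group stands on the ring carbon directly bonded to C9, on both sides of both reactions. That places it next to C9, an atom whose bonds change, and further off from O3, S1 and C5.

The reaction energies compared are electronic ones, from the single level B3LYP-D3(BJ)/def2-SVP; reactants and products keep their gas-phase structures, and the solvent model is applied to these in a single-point calculation; lower means further towards the negative; at 1.0 kcal/mol or less apart, two reaction energies are too close to call; one definition serves both members: right-hand side less left-hand side, taken between the reactant and the product, each at its lowest located minimum.

The dimethylcarbamoyl member has a reaction energy of -10.3 kcal/mol in the gas phase, the phenoxy member one of -11.9 kcal/mol: a difference of 1.6 kcal/mol, and the phenoxy member lies lower.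

The dimethylcarbamoyl member's reaction energy in a conductor-like polarizable continuum model of toluene amounts to -10.7 kcal/mol, the phenoxy member's to -12.2 kcal/mol: a difference of 1.5 kcal/mol, and the phenoxy member lies lower.

Run the phenoxy member's reaction forwards and the dimethylcarbamoyl member's backwards, on paper: the energy of that exchange is the phenoxy member's reaction energy less the dimethylcarbamoyl member's.

Between the gas phase and the conductor-like model of toluene the shifts in reaction energy are -0.4 kcal/mol for the dimethylcarbamoyl member, -0.3 kcal/mol for the phenoxy member; with its sign, the difference is -1.6 kcal/mol before and -1.5 kcal/mol after the change, 0.1 kcal/mol apart.

In this class, where 160 pairs of 145 reactions are counted, the median shift of a reaction energy is 0.3 kcal/mol in size, the median change of a difference 0.1 kcal/mol; eight in ten differences change by 0.3 kcal/mol or less; of 60 pairs with a lower member in the gas phase, that member is still the lower in the conductor-like model of toluene in 53, the other one in none, and the call is too close in 7; this pair was itself counted for the class.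

Given a further pair from this class, the difference in the gas phase serves as the estimate in the conductor-like model of toluene, to within 0.3 kcal/mol eight times out of ten; of the 60 ranked pairs the ranking survives in 53; one reaction energy alone shifts by 0.3 kcal/mol in the median, at least double the 0.1 kcal/mol of a difference; the counts compare one setting with the other and give no verdict on the continuum model.

Held against that rule, this pair's difference changes by 0.1 kcal/mol, within the rule's 0.3 kcal/mol; the ranking is the same both times: the phenoxy member lies lower in the gas phase and in the conductor-like model of toluene.

How often such an estimate holds was counted on some computed cases of the class; for further cases it may hold less often.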